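`F[C:5]([CH:7]=[CH2:6])=[CH2:4].O=C[CH:3]=[CH2:1]`

The bonds change within a ring of six atoms at the saddle point: C6, C7, C5 and C4 of the diene `C=CC(=C)F`, and C1 and C3 of its partner `C=CC=O`. With labels the step reads `F[C:5]([CH:7]=[CH2:6])=[CH2:4].O=C[CH:3]=[CH2:1]>>O=C[C@H:3]1[CH2:6][CH:7]=[C:5](F)[CH2:4][CH2:1]1`. Two new bonds close the ring: C6-C3 forms, and C4-C1 forms. Inside the diene, C6-C7 drops to a single bond and C5-C4 drops to a single bond, while C7-C5 rises to a double bond. In the other partner C3-C1 drops to a single bond. The fluorine stays on C5 and the aldehyde group stays on C3, so the product `O=C[C@H]1CC=C(F)CC1` is a cyclohexene that carries both groups. The transition state is exo, with the diene s-cis.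

The saddle point and the minima on both sides were optimised at B3LYP-D3(BJ)/def2-SVP; every other level enters as a single point on those structures. What does a reader of a quoted barrier for this step need to know? How high is the barrier at the level of the optimisation, and by how much does the number differ when another level is applied to the same structures? As a convention for what follows, energies are given in electronic energy at B3LYP-D3(BJ)/def2-SVP in the gas phase, unless something else is named, and a barrier is counted from the separated molecules.

The shifts are taken in turn, starting with the level that stands nearest in name to the geometry's own. In electronic energy in the gas phase, the change from B3LYP-D3(BJ)/def2-SVP to B3LYP/def2-SVP//B3LYP-D3(BJ)/def2-SVP raises the barrier, counted from the separated molecules, by 7.8 kcal/mol. For the next level, in electronic energy in the gas phase, the change from B3LYP-D3(BJ)/def2-SVP to M06-2X/6-31G(d)//B3LYP-D3(BJ)/def2-SVP raises the barrier, counted from the separated molecules, by 2.8 kcal/mol. With the other basis set under that name, in electronic energy in the gas phase, the change from B3LYP-D3(BJ)/def2-SVP to M06-2X/def2-TZVP//B3LYP-D3(BJ)/def2-SVP raises the barrier, counted from the separated molecules, by 6.1 kcal/mol. Two further levels remain. In electronic energy in the gas phase, the change from B3LYP-D3(BJ)/def2-SVP to PBE0-D3(BJ)/def2-TZVP//B3LYP-D3(BJ)/def2-SVP moves the barrier, counted from the separated molecules, by 0.4 kcal/mol, which counts as about the same. Finally, in electronic energy in the gas phase, the change from B3LYP-D3(BJ)/def2-SVP to ωB97X-D/def2-TZVP//B3LYP-D3(BJ)/def2-SVP raises the barrier, counted from the separated molecules, by 6.9 kcal/mol.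

These are differences for this one saddle point, and nothing in them says which level is to be trusted. How high, then, does the barrier itself stand at each level? For this cycloaddition, the barrier in electronic energy above the separated molecules in the gas phase, always with the saddle point and the minima on both sides as optimised at B3LYP-D3(BJ)/def2-SVP, comes to 10.8 kcal/mol at B3LYP-D3(BJ)/def2-SVP, 18.6 kcal/mol at B3LYP/def2-SVP, 13.6 kcal/mol at M06-2X/6-31G(d), 16.8 kcal/mol at M06-2X/def2-TZVP, 11.2 kcal/mol at PBE0-D3(BJ)/def2-TZVP and 17.6 kcal/mol at ωB97X-D/def2-TZVP.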